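`Br[C:5]([CH:2]=[CH2:1])=[CH2:8].COC(=O)[C:7](F)=[CH2:4]`

The question is which quantity at the transition state goes along with the barrier when the group on C7 of the dienophile is varied across four members.

Six atoms make up the ring in which the bonds change, C1, C2, C5, C8, C7 and C4, as the fluoro member draws it: `Br[C:5]([CH:2]=[CH2:1])=[CH2:8].COC(=O)[C:7](F)=[CH2:4]>>COC(=O)[C@:7]1(F)[CH2:8][C:5](Br)=[CH:2][CH2:1][CH2:4]1`. Two bonds form, C1-C4 and C8-C7, and no bond breaks as drawn. C2-C5 rises to a double bond. C1-C2 and C5-C8 each drop to a single bond, and C4-C7 drops to a single bond as well. The product of the fluoro member, `COC(=O)[C@@:7]1(F)[CH2:4][CH2:1][CH:2]=[C:5](Br)[CH2:8]1`, carries a new ring with its double bond between C2 and C5, bromine on C5, and on C7 both the ester group and the fluorine.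

The diene `[CH2:1]=[CH:2][C:5](=[CH2:8])Br` is the same in all four members. Its bromine stands on C5, an inner carbon of the diene, and C5 is bonded to the end carbon C8. C1, the other end, is bonded to C2. The dienophile changes from member to member: `[CH2:4]=[C:7](F)C(=O)OC` for fluoro, `[CH2:4]=[C:7](Br)C(=O)OC` for bromo, `[CH2:4]=[C:7](Cl)C(=O)OC` for chloro and `[CH2:4]=[C:7](SC)C(=O)OC` for methylthio. In each of them C4 is an unsubstituted methylene end and C7 bears the ester group. The group that varies sits directly on C7, a reacting atom. The new bond C8-C7 ends at the carbon that carries it, and C1-C4 ends at the unsubstituted carbon C4. Three members attach a halogen to C7: fluoro, chloro and bromo. In the methylthio member a sulfur atom is attached to C7, and that sulfur carries a methyl group. All four share the ring of six reacting atoms at the transition state.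

How high is the barrier in each member? For the energies, what follows is electronic energy at ωB97M-V/def2-TZVP on geometries from B3LYP-D3(BJ)/def2-SVP in the gas phase wherever nothing else is named, with each barrier counted from the separated molecules. Each member's transition state is the exo one; the endo paths are not compared here. Among the halogen members, the barrier in electronic energy above the separated molecules at ωB97M-V/def2-TZVP//B3LYP-D3(BJ)/def2-SVP in the gas phase for the bromo member, 17.9 kcal/mol, is lower than that for the fluoro member, 19.2 kcal/mol. The remaining pair sets the chloro member beside the methylthio member: the barrier in electronic energy above the separated molecules at ωB97M-V/def2-TZVP//B3LYP-D3(BJ)/def2-SVP in the gas phase for the chloro member, 18.2 kcal/mol, is higher than that for the methylthio member, 15.2 kcal/mol. Over all four, the calculation finds a range of 4.0 kcal/mol between the lowest and the highest value of the barrier in electronic energy above the separated molecules at ωB97M-V/def2-TZVP//B3LYP-D3(BJ)/def2-SVP in the gas phase in the series.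

Which quantity changes along with these barriers? Start with the two ends of the step. In rising order of the reaction energy in electronic energy between the separate, relaxed molecules of the two sides at ωB97M-V/def2-TZVP//B3LYP-D3(BJ)/def2-SVP in the gas phase: the bromo member, -51.5 kcal/mol; the chloro member, -50.0 kcal/mol, and the fluoro member, -50.0 kcal/mol, and the methylthio member, -49.9 kcal/mol, about the same.

Next comes the transition state itself. By bond order is meant the Wiberg bond order in the IAO basis, at B3LYP-D3(BJ)/def2-SVP. Where on the path does each saddle point stand? The transition state is early in all four members. How far have the two new bonds come? On average the two forming bonds stand at 34% of their change in bond order at the transition state of the fluoro member, and on average the two forming bonds stand at 35% of their change in bond order at the transition state of the chloro member. Likewise, on average the two forming bonds stand at 35% of their change in bond order at the transition state of the bromo member, and on average the two forming bonds stand at 31% of their change in bond order at the transition state of the methylthio member. How evenly do the two bonds change? In rising order of the synchronicity at the transition state: the methylthio member, 0.37; the bromo member, 0.71, and the chloro member, 0.71, about the same; the fluoro member, 0.77. Which of the two new bonds has come further in a given member? At the transition state of the chloro member, C1-C4 is further along than C8-C7, and C1-C4 is further along than C8-C7 at the transition state of the methylthio member.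

That leaves the distances themselves, one bond at a time. How long is C1-C4 at the saddle point? In rising order of the length of C1-C4 at the transition state: the methylthio member, 1.97 Å; the bromo member, 2.07 Å, and the chloro member, 2.08 Å, about the same; the fluoro member, 2.13 Å. Does the C1-C4 distance go along with the barrier?

Among the four members, in every pair that differs in both, the lower barrier in electronic energy above the separated molecules at ωB97M-V/def2-TZVP//B3LYP-D3(BJ)/def2-SVP in the gas phase goes with the shorter C1-C4 distance at the transition state.

Now the bond that ends at the carbon with the varied group, C8-C7. In rising order of the length of C8-C7 at the transition state: the fluoro member, 2.42 Å; the chloro member, 2.49 Å, and the bromo member, 2.50 Å, about the same; the methylthio member, 2.99 Å. Does the C8-C7 distance go along with the barrier?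

Among the four members, in every pair that differs in both, the lower barrier in electronic energy above the separated molecules at ωB97M-V/def2-TZVP//B3LYP-D3(BJ)/def2-SVP in the gas phase goes with the longer C8-C7 distance at the transition state.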